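`CC(C)(C)O[CH2:11]/[CH:10]=[CH:1]\[CH:5]=[CH:3]/[CH:9]=[CH2:6]>>CC(C)(C)O/[CH:11]=[CH:10]/[CH:1]=[CH:5]\[CH:3]=[CH:9]/[CH3:6]`

`C1CC([CH2:11]/[CH:10]=[CH:1]\[CH:5]=[CH:3]/[CH:9]=[CH2:6])C1>>C1CC(/[CH:11]=[CH:10]/[CH:1]=[CH:5]\[CH:3]=[CH:9]/[CH3:6])C1`

Each of the two reactions drawn here, read from left to right, is a [1,7]-sigmatropic hydrogen shift.

The single change between the two structures is the group on C11: a tert-butoxy group in the tert-butoxy member, a cyclobutyl group in the cyclobutyl member. The tert-butoxy group is attached through its oxygen atom, the cyclobutyl group through a ring carbon. That ring is saturated and holds four carbon atoms. The rest of each reactant is an open chain of seven carbon atoms, C11, C10, C1, C5, C3, C9 and C6, with carbon-carbon double bonds at C10-C1, C5-C3 and C9-C6 and a methylene end at C6. C11 is the saturated end of the chain and carries H11. In both reactions the H11-C11 bond breaks and the H11-C6 bond forms, and H11 ends up at the opposite end of the chain. The varied group thus sits on C11, an atom that loses a bond. C10-C1, C5-C3 and C9-C6 each drops to a single bond, and C11-C10, C1-C5 and C3-C9 each rises to a double bond. Each product is a triene with a methyl end at C6 and the varied group on the doubly bonded C11.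

A barrier means, for both members, the height above the reactant at its lowest located minimum; both levels use one set of geometries, optimised at B3LYP-D3(BJ)/def2-SVP; the kind of energy and the medium stay the same throughout: electronic energy, in the gas phase; which barrier is the lower is said only for gaps over 1.0 kcal/mol.

The tert-butoxy member's barrier stands at 16.8 kcal/mol and the cyclobutyl member's at 20.7 kcal/mol at B3LYP-D3(BJ)/def2-SVP: the tert-butoxy member has the lower barrier, by 3.9 kcal/mol.

At ωB97M-V/def2-TZVP one finds a barrier of 23.6 kcal/mol for the tert-butoxy member and of 26.9 kcal/mol for the cyclobutyl member: the two lie 3.3 kcal/mol apart, and the tert-butoxy member has the lower barrier.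

The change from B3LYP-D3(BJ)/def2-SVP to ωB97M-V/def2-TZVP moves the tert-butoxy member's barrier by +6.8 kcal/mol and the cyclobutyl member's by +6.2 kcal/mol: the gap (the cyclobutyl member's barrier less the tert-butoxy member's) goes from +3.9 kcal/mol to +3.3 kcal/mol and so moves by 0.6 kcal/mol.

Over 164 counted pairs, made of 66 reactions of this class, 6.2 kcal/mol is the median size of a barrier's move and 0.5 kcal/mol that of a gap's; eight of ten gaps move by 0.8 kcal/mol or less; the order that is called at B3LYP-D3(BJ)/def2-SVP, in 102 pairs, stands at ωB97M-V/def2-TZVP in 79, is turned round in none and is too close to call in 23; the count takes in this pair too.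

If a further pair of this class is in question, the gap at ωB97M-V/def2-TZVP is usually found within 0.8 kcal/mol of the gap at B3LYP-D3(BJ)/def2-SVP; a barrier by itself moves by 6.2 kcal/mol in the median, at least twice as far as a gap (0.5 kcal/mol); none of these numbers says how accurate either level is.

This pair's gap moves by 0.6 kcal/mol, within the allowance of 0.8 kcal/mol; the order of the two holds, with the tert-butoxy member the lower at B3LYP-D3(BJ)/def2-SVP as at ωB97M-V/def2-TZVP.

How often such an estimate holds was counted on some computed cases of the class; for further cases it may hold less often.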